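How far along its path does the saddle point of this step lie, and does the step go with the others of its class?

Let us begin at the reactant end of the path, before any bond has started to change. The reaction as drawn is `CC(=O)c1ccc([C:9]2=[CH:2][C:3](=[O:4])[C:1](=[O:7])[N:6]2C)cc1>>CC(=O)c1ccc(/[C:9]([CH:2]=[C:3]=[O:4])=[N:6]\C)cc1.[C-:1]#[O+:7]`. The step drawn here, read from left to right, is a loss of carbon monoxide from a pyrrole-2,3-dione to an imidoylketene.

Take the reactant atom by atom. It holds a five-membered ring made of C9, C2, C3, C1 and N6. C9 and C2 are joined by a carbon-carbon double bond, and C2 carries a single hydrogen. C3 bears the carbonyl oxygen O4, C1 bears the carbonyl oxygen O7, and C3 and C1 are bonded to each other: two carbonyl groups stand side by side in the ring. N6 is the ring nitrogen. It is bonded to C1 and to C9, and it carries a methyl group. Outside the ring, C9 carries a phenyl ring, and that phenyl ring bears an acetyl group at the para position.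

Now look at what has to change. Two bonds break, N6-C1 and C1-C3, and both of them are bonds to C1. The drawing shows no new connection between atoms that were unbonded, and every other change is a change of bond order. C1 is left with O7 alone, and this pair departs as carbon monoxide, drawn with a triple bond between C1 and O7.

Next, walk along what remains, which is an open chain. The methyl group stays on N6. N6-C9 rises to a double bond, and N6 is now the nitrogen of an imine. C2-C9 drops to a single bond. C3-C2 rises to a double bond. C3 is now bonded to C2 and O4 alone, and it is the central carbon of a ketene. The carbon-oxygen double bond at C3 is drawn double on both sides of the arrow. C9 keeps its aryl group and C2 keeps its hydrogen. No bond of the phenyl ring or of the acetyl group stands among those that change.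

One molecule stands on the left of the arrow and two on the right. That leaves the question you asked.

Counted from the minimum at the reactant end of the path, the energies are electronic, at B3LYP-D3(BJ)/def2-SVP in the gas phase; how far a bond has come is measured by the share made of its change in Wiberg bond order from end to end of the path. 45.2 kcal/mol up to the saddle point, +37.7 kcal/mol from end to end of the path. The saddle point in numbers: N6-C1 2.08 Å (bond order 0.32) and C1-C3 2.29 Å (bond order 0.23). At the saddle point the two breaking bonds have come 73% of their way on the mean; its class, 49 steps computed alike, has a median of 75%, with eight of ten from 71% to 78%: this step lies inside that span. Of these steps the half with a reaction energy of +39.7 kcal/mol or under has its saddle points at a median of 73%, the other half at 75%: in this class the bonds have come less far at the saddle points of the less uphill steps; this step is of the less uphill half. Beside two other classes computed alike, from the most downhill on, each with its median reaction energy and the median of how far the bonds have come at its saddle points: an epoxidation of an alkene by a peracid (the Prilezhaev reaction), 120 steps: -52.6 kcal/mol, 28%; a ring closure of an alpha-diazoimine to a 1,2,3-triazole, 54 steps: -22.4 kcal/mol, 20%; this step's class, 49 steps: +39.7 kcal/mol, 75%. In this step's class the bonds have come within 4 points of the class's median in eight of ten or more of the steps: so much to allow for on a next step of the class; less far the less uphill that next step is. With the geometries unchanged, a better level, ωB97M-V/def2-TZVP, gives this step a reaction energy of +28.6 kcal/mol. At ωB97M-V/def2-TZVP the median reaction energy for this step's class would be about +31 kcal/mol in place of +39.7 kcal/mol.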